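What does it cost to go from left to right in `FC(F)(F)[C@@H:6]1[CH:1]=[N:2][CH2:5]1>>FC(F)(F)/[CH:6]=[CH:1]\[N:2]=[CH2:5]`, and what does the molecule look like at the top of that climb?

Start with the left side, as you would at the board. You have a four-membered ring built from C6, C1, N2 and C5. C1 and N2 share the double bond, and C6 carries the trifluoromethyl group. Now the right side. The ring is gone and you have an open chain: the trifluoromethyl group stays on C6, and the chain runs through C1 and N2 to a methylene end at C5.

Which bonds have to change? Compare the two drawings atom by atom. C6-C5 breaks. C6-C1 rises to a double bond. N2-C5 rises to a double bond. C1-N2 drops to a single bond. So you count one bond that breaks, none that forms as drawn, and three that change their order.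

The step drawn here, read from left to right, is a four-electron ring opening of a 1-azetine.

Four bonds have to change, then. Does the molecule stop anywhere on the way? Along the path the bonds change in one stage.

So go straight to the transition state. How long is the breaking bond there? The calculation finds C6-C5 at 1.56 Å at the reactant end of the path and C6-C5 at 2.16 Å at the transition state.

Length is one measure; what about the electrons shared between the atoms? Here charges are IAO charges and bond orders are Wiberg bond orders in the IAO basis, at B3LYP-D3(BJ)/def2-SVP. The breaking bond shows a C6-C5 bond order of 0.55 at the transition state, and C6-C5 has covered 46% of the way to its product bond order. Beside it stand a C6-C1 bond order of 1.30, an N2-C5 bond order of 1.37 and a C1-N2 bond order of 1.62.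

Where does that leave the saddle point between the two ends? This is a central transition state.

Now look again at the trifluoromethyl group, which stands on one end of the breaking bond. What happens to the charge on the two ends of that bond? At the substituted end you find C6 with a charge of -0.20 e at the reactant end of the path and C6 with a charge of -0.26 e at the transition state. At the methylene end you find C5 with a charge of -0.12 e at the reactant end of the path and C5 with a charge of -0.08 e at the transition state.

That leaves the cost, and for it you need the convention: energies are given in electronic energy at ωB97M-V/def2-TZVP//B3LYP-D3(BJ)/def2-SVP in the gas phase, unless something else is named, and a barrier is counted from the minimum at the reactant end of the path.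

How high is the climb? The calculation gives a barrier in electronic energy above the minimum at the reactant end of the path at ωB97M-V/def2-TZVP//B3LYP-D3(BJ)/def2-SVP in the gas phase that comes to 40.3 kcal/mol.

And where does the open chain end up? The step closes with a reaction energy of 0.3 kcal/mol in electronic energy between the minima at the two ends of the path at ωB97M-V/def2-TZVP//B3LYP-D3(BJ)/def2-SVP in the gas phase.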